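`C[C:3]1=[CH:1][CH2:7][S:4](=O)(=O)[CH2:8][CH:2]=[C:6]1C#N>>C/[C:3]([CH:1]=[CH2:7])=[C:6](\C#N)[CH:2]=[CH2:8].O=[S:4]=O`

`C[C:3]1=[CH:1][CH2:7][S:4](=O)(=O)[CH2:8][CH:2]=[C:6]1C(F)F>>C/[C:3]([CH:1]=[CH2:7])=[C:6](\C(F)F)[CH:2]=[CH2:8].O=[S:4]=O`

Taken from left to right as drawn, the one reaction is a cheletropic loss of sulfur dioxide from a 2,7-dihydrothiepine 1,1-dioxide to a hexa-1,3,5-triene whose middle double bond is cis along the chain and so is the other.

Both reactions have on the left-hand side a seven-membered ring of the atoms C7, C1, C3, C6, C2, C8 and S4, with two oxygen atoms on S4, a methyl group on C3, and double bonds at C1-C3 and C6-C2. On the right-hand side of each stand two molecules: sulfur dioxide, which holds S4, and an open chain of the six carbon atoms C7, C1, C3, C6, C2 and C8. The bonds C7-S4 and C8-S4 break, and the ring is open. Each of C7-C1, C3-C6 and C2-C8 rises to a double bond, and each of C1-C3 and C6-C2 drops to a single bond. The one group that is changed is bonded to C6 on both sides: a cyano group in the cyano member, a difluoromethyl group in the difluoromethyl member. C6 belongs to the double bond C6-C2 in the ring and to the double bond C3-C6 in the middle of the chain, so the group sits directly on an atom whose bonds change. From the two bonds that break it is further off: C2 and C8 stand between C6 and S4.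

Two reaction energies within 1.0 kcal/mol of each other are too close to call; otherwise the more negative one is named as the lower; either member's reaction energy is a difference between the separate, relaxed molecules of the two sides: right-hand side less left-hand side; neither the kind of energy nor the medium changes: each number is an electronic reaction energy in the gas phase; reactants and products keep the structures optimised at B3LYP-D3(BJ)/def2-SVP, at whichever level their energy is computed.

The cyano member's reaction energy at M06-2X/def2-TZVP amounts to 18.0 kcal/mol, the difluoromethyl member's to 25.8 kcal/mol; the difference comes to 7.8 kcal/mol, and the lower value belongs to the cyano member.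

At ωB97M-V/def2-TZVP the reaction energy of the cyano member is 18.4 kcal/mol and that of the difluoromethyl member 26.3 kcal/mol, so that the cyano member lies 7.9 kcal/mol lower.

On paper, the difluoromethyl member's reaction forwards and the cyano member's backwards add up to an exchange, whose energy is the difluoromethyl member's reaction energy less the cyano member's.

The cyano member's reaction energy shifts by +0.4 kcal/mol between M06-2X/def2-TZVP and ωB97M-V/def2-TZVP; the difluoromethyl member's shifts by +0.5 kcal/mol; the difference was +7.8 kcal/mol and becomes +7.9 kcal/mol: a change of 0.1 kcal/mol.

The count for this class covers 128 pairs built from 92 reactions: this change of level shifts a reaction energy by 0.1 kcal/mol and the difference within a pair by 0.2 kcal/mol, median sizes; in eight pairs out of ten the difference changes by at most 0.4 kcal/mol; a lower member is named at M06-2X/def2-TZVP in 71 pairs; at ωB97M-V/def2-TZVP that member stays lower in 67, gives way in none, and the call is too close in 4; that count includes this pair.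

In the case of one more pair from this class, estimate the difference at ωB97M-V/def2-TZVP by the one at M06-2X/def2-TZVP; eight times out of ten the two lie within 0.4 kcal/mol; the ranking is kept in 67 of 71 ranked pairs; in this class one reaction energy alone shifts no more than a difference changes: 0.1 kcal/mol against 0.2 kcal/mol in the median; the accuracy of either level is not what these counts test.

The rule, applied to this pair, misses by 0.1 kcal/mol, within the 0.4 kcal/mol allowed; and the cyano member keeps the lower reaction energy from M06-2X/def2-TZVP to ωB97M-V/def2-TZVP.

How often such an estimate holds was counted on some computed cases of the class; for further cases it may hold less often.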